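`COC[C:2]1=[CH:4][CH:1]=[CH:7][C@@H:3]1[B:6](OC)OC>>COC[C@@:2]1([B:6](OC)OC)[CH:4]=[CH:1][CH:7]=[CH:3]1`

`CO[B:6](OC)[C@H:3]1[CH:7]=[CH:1][CH:4]=[C:2]1c1ccncc1>>CO[B:6](OC)[C@@:2]1(c2ccncc2)[CH:3]=[CH:7][CH:1]=[CH:4]1`

Read from left to right, both reactions drawn here are of one class: each is a [1,5]-sigmatropic shift of a boryl group around a cyclopentadiene ring.

The single change between the two structures is the group on C2: a methoxymethyl group in the methoxymethyl member, and in the 4-pyridyl member a pyridine ring joined through the carbon opposite its nitrogen. Each reactant is a cyclopentadiene, a carbocycle of five ring atoms with two double bonds, and each carries a dimethoxyboryl group, a boron atom with two methoxy groups. In both members the ring runs from C3 through C7, C1, C4 and C2 back to C3, with double bonds at C1-C7 and C2-C4. C3 is the saturated ring carbon and bears one hydrogen and the boron atom B6. C2 is its ring neighbour. In both reactions the B6-C2 bond forms and the B6-C3 bond breaks. In the same step C3-C7 rises to a double bond and C4-C1 rises to a double bond, while C2-C4 drops to a single bond and C1-C7 drops to a single bond. The varied group sits directly on a reacting atom: C2, where the new bond to boron forms. Each product is again a cyclopentadiene, now with double bonds at C3-C7 and C4-C1. Its saturated ring carbon is C2, which bears B6 and the varied group and no hydrogen, and C3 keeps its hydrogen.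

The geometries come from B3LYP-D3(BJ)/def2-SVP for both levels; all barriers here are electronic energies in the gas phase; which barrier is the lower is said only for gaps over 1.0 kcal/mol; either member's barrier starts from the reactant at its lowest located minimum.

At B3LYP-D3(BJ)/def2-SVP the barrier is 17.9 kcal/mol for the methoxymethyl member and 21.9 kcal/mol for the 4-pyridyl member; the gap is 4.0 kcal/mol, and the lower barrier is the methoxymethyl member's.

The methoxymethyl member comes to a barrier of 17.5 kcal/mol at ωB97M-V/def2-TZVP, the 4-pyridyl member to one of 20.2 kcal/mol; the methoxymethyl member's is the lower by 2.7 kcal/mol.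

The change from B3LYP-D3(BJ)/def2-SVP to ωB97M-V/def2-TZVP moves the methoxymethyl member's barrier by -0.4 kcal/mol and the 4-pyridyl member's by -1.7 kcal/mol; taken as the 4-pyridyl member's barrier less the methoxymethyl member's, the gap is +4.0 kcal/mol at B3LYP-D3(BJ)/def2-SVP and +2.7 kcal/mol at ωB97M-V/def2-TZVP, a move of 1.3 kcal/mol.

For the 71 pairs counted in this class, which 53 reactions make up, by size, the median move is 0.6 kcal/mol for a barrier and 0.6 kcal/mol for a gap, and eight gaps of ten move by 0.9 kcal/mol or less; where the gap is called at B3LYP-D3(BJ)/def2-SVP, in 45 pairs, the order holds at ωB97M-V/def2-TZVP in 31, turns in none and is too close to call in 14; the count holds this pair too.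

Where a further pair of the class comes in, the gap at ωB97M-V/def2-TZVP is estimated as the gap at B3LYP-D3(BJ)/def2-SVP, plus or minus 0.9 kcal/mol in eight cases of ten; the barriers themselves move no further in this class: 0.6 kcal/mol in the median against 0.6 kcal/mol; these numbers leave aside how near either level comes to the truth.

The gap of this pair moves by 1.3 kcal/mol, which lies beyond the 0.9 kcal/mol of eight in ten; and the order stands: the lower barrier is the methoxymethyl member's at B3LYP-D3(BJ)/def2-SVP and at ωB97M-V/def2-TZVP.

How often such an estimate holds was counted on some computed cases of the class; for further cases it may hold less often.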